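`COC(OC)[CH2:5][C:8]Cl`

What stays the same comes first. In both reactions C5 is bonded to C8, C8 carries a chlorine and no hydrogen, and H5 is bonded to C5. Let me write them out. One reaction is `COC(OC)[CH2:5][C:8]Cl>>COC(OC)/[CH:5]=[CH:8]\Cl`. The other is `F[CH2:5][C:8][Cl:6]>>F/[CH:5]=[CH:8]\[Cl:6]`. In each, H5-C8 forms and H5-C5 breaks, and C5-C8 rises to a double bond.

Now the one change. C5 bears a dimethoxymethyl group in one reaction and a fluoro group in the other. The change stands directly on a reacting atom, the one that gives up H5. I ask three things. How high is the barrier in each member? How far has each bond come at the transition state? Where does each step end?

Energies now. The level is ωB97M-V/def2-TZVP//B3LYP-D3(BJ)/def2-SVP in the gas phase, the energies are given in electronic energy and a barrier is counted from the reactant at its lowest located minimum, unless something else is named. In the calculation, from the dimethoxymethyl member to the fluoro member the barrier in electronic energy above the reactant at its lowest located minimum at ωB97M-V/def2-TZVP//B3LYP-D3(BJ)/def2-SVP in the gas phase goes down by 2.6 kcal/mol, from 11.5 kcal/mol to 8.9 kcal/mol.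

Next, the transition states. Charges are IAO charges and bond orders are Wiberg bond orders in the IAO basis, at B3LYP-D3(BJ)/def2-SVP. The group stands on C5. The next bond to ask about is H5-C5. The dimethoxymethyl member has an H5-C5 distance of 1.30 Å at the transition state of the dimethoxymethyl member, and the fluoro member has an H5-C5 distance of 1.27 Å at the transition state of the fluoro member. Then the bond at the receiving end, H5-C8. Computed side by side, H5-C8 at the transition state of the dimethoxymethyl member, 1.33 Å, is shorter than that bond at the transition state of the fluoro member, 1.41 Å.

Now I set the two distances against each other within each structure. H5-C8 at the transition state of the dimethoxymethyl member, 1.33 Å, and H5-C5, 1.30 Å, are about the same, and the transition state of the dimethoxymethyl member is central. On the other side, H5-C5 at the transition state of the fluoro member, 1.27 Å, is shorter than H5-C8, 1.41 Å. As for progress, at the transition state of the fluoro member, H5-C5 and H5-C8 are about equally far along, and the transition state of the fluoro member is early.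

What charge does the substituted carbon carry at that point? The charge on C5 at the transition state of the fluoro member, 0.12 e, is more positive than that at the transition state of the dimethoxymethyl member, -0.15 e. Elsewhere in the shift, the two members are about the same in the charge on H5 and the charge on C8, all at the transition state.

Where does each step end? The reaction energy in electronic energy between the reactant and the product, each at its lowest located minimum at ωB97M-V/def2-TZVP//B3LYP-D3(BJ)/def2-SVP in the gas phase for the fluoro member, -55.7 kcal/mol, is higher than that for the dimethoxymethyl member, -57.4 kcal/mol. One check on the barrier remains, and there the barrier in electronic energy above the reactant at its lowest located minimum at B3LYP-D3(BJ)/def2-SVP in the gas phase for the fluoro member, 8.7 kcal/mol, is lower than that for the dimethoxymethyl member, 11.8 kcal/mol.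

And the H5-C8 distance at the transition state, does it go along with the barrier here?

In this pair the lower barrier in electronic energy above the reactant at its lowest located minimum at ωB97M-V/def2-TZVP//B3LYP-D3(BJ)/def2-SVP in the gas phase goes with the longer H5-C8 distance at the transition state.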